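`[CH:5]#[N+:3][CH2-:2].CC[C:7]1=[CH:6]CCCC1`

With C5-C6 and C2-C7 to be made in `[CH:5]#[N+:3][CH2-:2].CC[C:7]1=[CH:6]CCCC1>>CC[C@:7]12CCCC[C@H:6]1[CH:5]=[N:3][CH2:2]2`, how high is the barrier of this step?

The step drawn here, read from left to right, is a 1,3-dipolar cycloaddition of a nitrile ylide to an alkene.

The nitrile ylide `[CH:5]#[N+:3][CH2-:2]` is a chain of three heavy atoms: C5 carries one hydrogen and is joined by a triple bond to N3, which bears the formal positive charge, and N3 is singly bonded to C2, a methylene end with the formal negative charge. The alkene `CC[C:7]1=[CH:6]CCCC1` is an ethyl-substituted cyclohexene, with its double bond C6-C7 in the six-membered ring; C6 carries one hydrogen and C7 carries the ethyl group. C5-C6 joins the hydrogen-bearing end of the ylide to the hydrogen-bearing alkene carbon, and C2-C7 joins the methylene end to the ethyl-bearing carbon. C6-C7 drops to a single bond. The product `CC[C@:7]12CCCC[C@H:6]1[CH:5]=[N:3][CH2:2]2` holds a new five-membered ring of C5, N3, C2, C7 and C6, fused to the six-membered ring along C6-C7, with a double bond between C5 and N3 and with both formal charges gone. C7 now bears four carbons and no hydrogen, and C6 bears three carbons and one hydrogen.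

Measured from the separated molecules, the two barriers share one level, B3LYP-D3(BJ)/def2-SVP in the gas phase, which also gave geometries and harmonic frequencies; in this class two molecules meet at the saddle point.

The energy that vibrations keep at absolute zero, the zero-point energy, differs between starting point and saddle point: that difference is added to the electronic barrier.

This step shows 10.1 kcal/mol as electronic barrier and 11.6 kcal/mol with zero-point energy, hence a correction of +1.5 kcal/mol.

The class is counted over 250 steps: their median correction is +1.2 kcal/mol, and four in five of them fall between +0.9 kcal/mol and +1.6 kcal/mol; the step told here lies inside that range.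

The rule to carry over: electronic barrier plus 1.2 kcal/mol gives the barrier with zero-point energy, within 0.4 kcal/mol for at least four in five counted steps.

Checked on this step itself: 11.3 kcal/mol from the rule, 11.6 kcal/mol from the calculation, a distance of 0.3 kcal/mol, inside the margin.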